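The task is to follow the step `COc1cccc(/[N:8]=[C:9](\C)[N-:4][N+:3]#[C:7]C)c1>>COc1cccc(-[n:8]2[c:7](C)[n:3][n:4][c:9]2C)c1` from the reactant end of its path to the product end, and to state the position of the transition state and the height of the barrier.

One bond has to be made, C7-N8, and none has to be broken. C7 and N8 are the two ends of the open chain. Reading along that chain: N8 carries the methoxyphenyl ring and is double-bonded to C9; C9 carries a methyl group and is single-bonded to N4; N4 bears the formal negative charge and is single-bonded to N3; N3 bears the formal positive charge and is triple-bonded to C7, which carries another methyl group. Joining C7 to N8 closes the chain on itself. The ring of the product is five-membered. In the drawing of the product, N8 is bonded to C7, C9 and the benzene ring, a methyl group stays on each of C7 and C9, and N3 and N4 carry no substituent. The product has no formal charges. The methoxy group stands meta to N8 on both sides of the arrow. C7-N3, C9-N8 and N4-C9 remain connections between the same atoms on both sides of the arrow, and each is a bond of the new ring.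

As drawn, from left to right, this step is a ring closure of an N-imidoyl nitrile imine to a 4H-1,2,4-triazole.

The drawing leaves open the energy along the path and the place of the saddle point, and for these the calculation is the source. By bond order is meant the Wiberg bond order in the IAO basis, by charge the IAO charge. Unless something else is named, an energy here is an electronic energy at B3LYP-D3(BJ)/def2-SVP in the gas phase, and a barrier is counted from the minimum at the reactant end of the path.

Where does the transition state lie? The transition state comes at 13% of the stretch of the path in which the bonds change. Judged by how far the bond changes have come, the transition state is early. Along the path the bonds change in one stage.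

How high is the barrier? The calculation gives a barrier in electronic energy above the minimum at the reactant end of the path at B3LYP-D3(BJ)/def2-SVP in the gas phase that comes to 4.9 kcal/mol. Beside it stands a barrier in electronic energy above the minimum at the reactant end of the path at ωB97M-V/def2-TZVP//B3LYP-D3(BJ)/def2-SVP in the gas phase that comes to 3.8 kcal/mol.

Then C7 and N8 are the atoms to watch. 26% into the stretch of the path in which the bonds change, the electronic energy at B3LYP-D3(BJ)/def2-SVP in the gas phase stands at 4.2 kcal/mol above the minimum at the reactant end of the path; C7-N8 is 2.33 Å long (bond order 0.27).

At what point of the stretch does C7-N8 reach the middle of its change? C7-N8 reaches half of its change at 55% of the stretch of the path in which the bonds change.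

Look at C7-N8 once more. 76% into the stretch of the path in which the bonds change, the electronic energy at B3LYP-D3(BJ)/def2-SVP in the gas phase stands at 17.8 kcal/mol below the minimum at the reactant end of the path; C7-N8 is 1.73 Å long (bond order 0.88).

The point at 76% of that stretch is not the path's end: its energy stands 34.7 kcal/mol above the minimum at the product end of the path. The whole step has a reaction energy in electronic energy between the minima at the two ends of the path at B3LYP-D3(BJ)/def2-SVP in the gas phase that comes to -52.5 kcal/mol.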